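`Fc1ccccc1[C:3]1=[C:7](Cl)[C@@H:6]2CC[C@H:1]1[C:5]2=[O:2]`

A: C5 is the ketone carbon, double-bonded to O2 and bonded to C1 and C6, so it bridges those two atoms. Each of C1 and C6 carries one hydrogen and a methylene group, and the two methylene groups are bonded to each other.

B: And next to C1 and C6?

A: C1 is bonded to C3, which bears the fluorophenyl group; the fluorine is on the ring carbon next to the one bonded to C3. C6 is bonded to C7, which bears the chlorine. C3 and C7 share a double bond. Leaving the bridge aside, the molecule has a six-membered carbon ring.

B: Write the step out.

A: It runs `Fc1ccccc1[C:3]1=[C:7](Cl)[C@@H:6]2CC[C@H:1]1[C:5]2=[O:2]>>[O+:2]#[C-:5].Fc1ccccc1[C:3]1=[CH:1]CC[CH:6]=[C:7]1Cl`. As drawn, from left to right, this step is a cheletropic loss of carbon monoxide from a cyclic ketone to a diene.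

B: Which bonds change in the drawing?

A: C6-C5 and C1-C5 break, and C5 and O2 leave as carbon monoxide. C6-C7 and C3-C1 rise to double bonds, C5-O2 rises to a triple bond, and C7-C3 drops to a single bond. The ring product still bears the chlorine on C7 and the fluorophenyl group on C3.

B: What setting do the numbers have?

A: The setting, unless another is named: electronic energy, B3LYP-D3(BJ)/def2-SVP, the gas phase, with a barrier measured from the minimum at the reactant end of the path. By bond order is meant the Wiberg bond order in the IAO basis, by charge the IAO charge.

B: What do the lengths of C6-C5 and C1-C5 come to along the path?

A: Look at C5 and its bonds to C6 and C1: once 26% of the stretch of the path in which the bonds change lies behind, the electronic energy at B3LYP-D3(BJ)/def2-SVP in the gas phase has come to 25.9 kcal/mol above the minimum at the reactant end of the path; C6-C5 measures 1.92 Å (bond order 0.64), C1-C5 measures 1.79 Å (0.74).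

B: Where does the transition state lie?

A: The transition state comes at 50% of the stretch of the path in which the bonds change.

B: How far have C6-C5 and C1-C5 changed there?

A: The two breaking bonds have made 58% of their change in bond order at the transition state, on average: by that measure (under 40% early, over 60% late) it is central; where it lies on the way, in per cent of the stretch, is another measure.

B: How high does it stand?

A: The calculation finds a barrier that comes to 36.0 kcal/mol above the minimum at the reactant end of the path, in electronic energy at B3LYP-D3(BJ)/def2-SVP in the gas phase, and beside it a barrier that comes to 38.8 kcal/mol above the minimum at the reactant end of the path, in electronic energy at ωB97M-V/def2-TZVP//B3LYP-D3(BJ)/def2-SVP in the gas phase. The path has a single stage.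

B: And C6-C5 and C1-C5 beyond the top?

A: Back at C5, with C6 and C1 in view, once 99% of the stretch of the path in which the bonds change lies behind, the electronic energy at B3LYP-D3(BJ)/def2-SVP in the gas phase has come to 21.1 kcal/mol above the minimum at the reactant end of the path; C6-C5 measures 2.67 Å (bond order 0.05), C1-C5 measures 2.61 Å (0.05). At 99% of that stretch the path is not yet at its end: the energy there lies 12.3 kcal/mol above the minimum at the product end of the path. The calculation gives a reaction energy of 8.8 kcal/mol between the minima at the two ends of the path, in electronic energy at B3LYP-D3(BJ)/def2-SVP in the gas phase.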